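In the reaction as drawn, `Br[C:8]([CH:2]=[C:9]=[O:1])=[O:10].C[C:7](C(F)(F)F)=[O:3]>>C[C@:7]1(C(F)(F)F)[O:10][C:8](Br)=[CH:2][C:9](=[O:1])[O:3]1`, a bromine atom sits on C8, and a methyl group and a trifluoromethyl group sit on C7. As drawn, from left to right, this step is a [4+2] cycloaddition of an alpha-oxoketene with a carbonyl compound to a 1,3-dioxin-4-one.

The alpha-oxoketene is `Br[C:8]([CH:2]=[C:9]=[O:1])=[O:10]`, built on a chain of three carbons. At one end of the chain, C8 carries the bromine and a double bond to O10, an acid bromide group. In the middle stands C2, the one carbon of the chain with a hydrogen on it. At the other end, C9 has double bonds to both C2 and O1, and this is the ketene unit. The carbonyl compound is `C[C:7](C(F)(F)F)=[O:3]`, a ketone with C7 as its carbonyl carbon and O3 as its carbonyl oxygen.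

Two bonds form, and each joins one molecule to the other. O10-C7 links the oxygen of the acid bromide group to the ketone carbon. C9-O3 links the ketone oxygen to the ketene carbon. Within the alpha-oxoketene, O10-C8 drops to a single bond and C2-C9 drops to a single bond, while C8-C2 rises to a double bond. Within the ketone, C7-O3 drops to a single bond. The bonds to bromine, to the methyl group and to the trifluoromethyl group stay as drawn.

The product, `C[C@@:7]1(C(F)(F)F)[O:3][C:9](=[O:1])[CH:2]=[C:8](Br)[O:10]1`, has a new six-membered ring of C7, O10, C8, C2, C9 and O3. C7 now bears two ring oxygens beside its methyl and trifluoromethyl groups. C8 bears the bromine on a ring double bond to C2, and C9 bears O3 and the carbonyl oxygen O1.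

B3LYP-D3(BJ)/def2-SVP, gas phase, for energies, geometries and harmonic frequencies alike; in this class two molecules meet at the saddle point, and both barriers count from the separated molecules. The energy that vibrations keep at absolute zero, the zero-point energy, differs between starting point and saddle point: that difference is added. A correction of +1.8 kcal/mol leads from 2.1 kcal/mol in electronic energy to 3.9 kcal/mol with zero-point energy. 66 reactions of the class are counted: their median correction is +1.8 kcal/mol, and four of five run from +1.4 kcal/mol to +2.2 kcal/mol. What to try on a further reaction of the class: add 1.8 kcal/mol, allow a margin of 0.4 kcal/mol; at least four cases in five stayed inside that. Here: 3.9 kcal/mol by the sum, 3.9 kcal/mol by the calculation: 0.0 kcal/mol apart, inside the margin.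

How often such an estimate holds was counted on some computed cases of the class; for further cases it may hold less often.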